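`C[S@@+:2]([CH2-:8])[CH2:3][CH2:9]c1cccc(C#N)c1`

Ring to keep in view: five reacting atoms at the saddle point, S2, C8, H9, C9 and C3, in the reaction `C[S@@+:2]([CH2-:8])[CH2:3][CH2:9]c1cccc(C#N)c1>>C[S:2][CH3:8].N#Cc1cccc([CH:9]=[CH2:3])c1`. As drawn, from left to right, this step is an alpha',beta elimination of a free sulfonium ylide over five centres, the ylide carbon taking the beta hydrogen, giving an alkene and a sulfide.

The reactant `[CH2-:8][S@+:2](C)[CH2:3][CH2:9]c1cccc(C#N)c1` is one neutral molecule with two formal charges on neighbouring atoms: plus on S2, minus on C8. S2 carries three carbons: an unlabelled methyl group, the methylene C8 and the methylene C3. C3 belongs to a two-carbon chain whose other end, C9, is a benzylic methylene holding H9 and a second hydrogen. The benzene ring on C9 has a cyano group meta to the chain. Bond by bond: H9-C8 forms, H9-C9 breaks, C3-S2 breaks, and C9-C3 rises to a double bond. New in the products: `C[S:2][CH3:8]` has a methyl group at C8, which now bears the former H9, and a neutral S2 with two carbons on it; `[CH2:3]=[CH:9]c1cccc(C#N)c1` has the new double bond between C9 and C3, with C3 a methylene end and C9 bearing the ring and one hydrogen.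

In the steps of this class one molecule passes through the saddle point; either barrier is a height above the reactant at its lowest located minimum; energies, harmonic frequencies and geometries are from B3LYP-D3(BJ)/def2-SVP, gas phase. A barrier with zero-point energy is the electronic barrier plus the change in the energy that vibrations retain at absolute zero. For this step the calculation gives 8.7 kcal/mol in electronic energy and 6.4 kcal/mol with zero-point energy: its correction is -2.3 kcal/mol. 62 steps of the class are counted: their median correction is -2.2 kcal/mol, and four of five run from -2.4 kcal/mol to -1.9 kcal/mol; this step's correction lies inside that range. Take 2.2 kcal/mol off a further step's electronic barrier to estimate its barrier with zero-point energy; of the class's counted steps at least four in five lay within the margin, 0.3 kcal/mol. For this step the median correction gives 6.5 kcal/mol, the computed barrier 6.4 kcal/mol: a gap of 0.1 kcal/mol, inside the margin. B3LYP-D3(BJ)/def2-SVP puts this step's electronic barrier too low: on the same geometries ωB97M-V/def2-TZVP gives 16.5 kcal/mol.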